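Which groups sit on or next to the reacting atoms in `F[C:9]1=[C:8](Cl)[C@@H:5]2CC[C@H:6]1[C:4]2=[O:3]>>[O+:3]#[C-:4].F[C:9]1=[CH:6]CC[CH:5]=[C:8]1Cl`? Fluorine sits on C9 and chlorine on C8, the two carbons of the ring double bond. Neither halogen is bonded to C4. C9 is bonded to the bridgehead C6, and C8 is bonded to the bridgehead C5. C4 carries the oxygen O3 and joins C5 and C6 as a one-atom bridge. Two methylene carbons link C5 and C6 on the other side.

What else may a sceptic take from the drawing alone? The bookkeeping of the bonds. C6-C4 and C5-C4 break, so C4 and O3 leave as carbon monoxide. C6-C9 rises to a double bond, C8-C5 rises to a double bond, C4-O3 rises to a triple bond, and C9-C8 drops to a single bond. As drawn, from left to right, this step is a cheletropic loss of carbon monoxide from a cyclic ketone to a diene.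

How high the step lies and how it runs cannot be read off in the same way. From here on there are only expectations, and each of them needs testing. The forecaster reasoned that a conjugated diene and a small stable molecule would make the step strongly favourable. It argued that the electron flow would be symmetry-allowed. It expected the barrier to be low, clearly lower than for a saturated analogue. Both bonds from C4 should break in a single motion. The path should therefore run in one stage, with a single barrier and no intermediate. The forecaster judged that chlorine would stabilise developing electron deficiency better than fluorine. It expected C5-C4 to loosen ahead of C6-C4. The forecaster concluded that so favourable a step should have an early transition state.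

What has to be known to test all this? The energy along the path, and the state of the two bonds at C4 at chosen points on it.

Unless something else is named, an energy here is an electronic energy at B3LYP-D3(BJ)/def2-SVP in the gas phase, and a barrier is counted from the minimum at the reactant end of the path. Bond orders are Wiberg bond orders in the IAO basis.

On the climb, the pair of bonds at C4 is what to inspect: 26% into the stretch of the path in which the bonds change, the electronic energy at B3LYP-D3(BJ)/def2-SVP in the gas phase stands at 24.8 kcal/mol above the minimum at the reactant end of the path; C6-C4 is 1.92 Å long (bond order 0.64), C5-C4 is 1.79 Å long (0.73).

One point on the climb is a single sample. The next things to ask are the place of the top and its height. The transition state comes at 48% of the stretch of the path in which the bonds change. The calculation gives a barrier of 33.2 kcal/mol in electronic energy above the minimum at the reactant end of the path at B3LYP-D3(BJ)/def2-SVP in the gas phase. Beside that figure stands a barrier of 36.3 kcal/mol in electronic energy above the minimum at the reactant end of the path at ωB97M-V/def2-TZVP//B3LYP-D3(BJ)/def2-SVP in the gas phase. On the height, the blind forecast of 22.0 kcal/mol for the barrier in electronic energy above the minimum at the reactant end of the path at B3LYP-D3(BJ)/def2-SVP in the gas phase lies 11.2 kcal/mol under the calculated value. The blind forecast that the transition state would be early does not hold: judged by how far the bond changes have come, the transition state is central.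

Where along the path does each of the two bonds change? C6-C4 is half changed at 42% of the stretch of the path in which the bonds change, and C5-C4 is half changed at 47% of that stretch. Now the sequence of these two bonds: the blind forecast that C5-C4 would change before C6-C4 along the path has the numbers leaning against it: they put C6-C4 ahead, though not by enough on every measure for a firm call.

Does the path hold a second barrier anywhere? The forecast that the path would run in one stage holds: the path has a single stage.

Past the saddle point, the pair at C4 is again what to inspect: 75% into the stretch of the path in which the bonds change, the electronic energy at B3LYP-D3(BJ)/def2-SVP in the gas phase stands at 25.5 kcal/mol above the minimum at the reactant end of the path; C6-C4 is 2.42 Å long (bond order 0.13), C5-C4 is 2.35 Å long (0.15).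

The point at 75% of that stretch is not the path's end: its energy stands 20.6 kcal/mol above the minimum at the product end of the path. For the whole step the calculation finds a reaction energy of 4.9 kcal/mol in electronic energy between the minima at the two ends of the path at B3LYP-D3(BJ)/def2-SVP in the gas phase. In electronic energy at this level, the step is less favourable than the forecaster expected.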